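Let us start with what stands on the board. The reactant is `C=[C:6]=[C:5](C)[NH:4][C:1](=O)O`. N4 carries one hydrogen and sits between two carbons: on one side C1, the carbon of the carboxylic acid group, on the other C5, which bears a methyl group. C5 is doubly bonded to C6, and C6 is doubly bonded again to a terminal methylene end, so C6 is the middle carbon of an allene. The product is `[H]/[N:4]=[C:5](\C)[C:6](=C)[C:1](=O)O`. There the acid group stands on C6, the methylene end is still attached to C6, and N4 keeps its hydrogen.

Now the bonds. N4-C1 breaks. C1-C6 forms. N4-C5 rises to a double bond, and C5-C6 drops to a single bond. The acid carbon moves from nitrogen to carbon across C5, and the reacting atoms C1, N4, C5 and C6 form a ring of four atoms at the transition state.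

What would one say from the structures alone? The forecaster reasoned that a migration through a ring this small should be difficult, since the moving carbon would have to bridge N4 and C6 at once within a rigid framework. It thought the carbonyl oxygen on C1 could ease this, yet it judged C1 a poor electrophile and expected the barrier to stay clearly felt. For the sequence, the forecaster expected the old bond to stretch first, so that C1 could swing across and only then bind to C6. The transition state should sit in the middle of the path, in the forecaster's view. The forecaster pictured both changes around one saddle and expected a single stage.

Now we walk the path. Two conventions as we begin: what follows is electronic energy at B3LYP-D3(BJ)/def2-SVP in the gas phase wherever nothing else is named, with each barrier counted from the minimum at the reactant end of the path, and the bond orders are of Wiberg's kind, in the IAO basis.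

We look at where C1 stands between its two partners on the way up: at 25% of the stretch of the path in which the bonds change the electronic energy at B3LYP-D3(BJ)/def2-SVP in the gas phase is 40.5 kcal/mol above the minimum at the reactant end of the path, with C1-C6 at 2.47 Å (bond order 0.05), N4-C1 at 1.46 Å (0.91).

Next question: where is the top? The transition state lies at 45% of the stretch of the path in which the bonds change. On its position, the blind forecast that the transition state would be central does not hold: judged by how far the bond changes have come, the transition state is early.

How high is it? The calculation finds a barrier in electronic energy above the minimum at the reactant end of the path at B3LYP-D3(BJ)/def2-SVP in the gas phase that comes to 53.4 kcal/mol. Beside it we write the second level, which has a barrier in electronic energy above the minimum at the reactant end of the path at ωB97M-V/def2-TZVP//B3LYP-D3(BJ)/def2-SVP in the gas phase that comes to 53.3 kcal/mol. Set against these heights, the blind forecast of 34.0 kcal/mol for the barrier in electronic energy above the minimum at the reactant end of the path at B3LYP-D3(BJ)/def2-SVP in the gas phase was 19.4 kcal/mol too low.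

What of the sequence of the two bonds at C1? C1-C6 is half changed at 52% of the stretch of the path in which the bonds change, and N4-C1 is half changed at 60% of that stretch. The blind forecast that N4-C1 would change before C1-C6 along the path has the numbers leaning against it: they put C1-C6 ahead, though not by enough on every measure for a firm call.

Then the shape of the profile as a whole: the forecast that the path would run in one stage holds: the path has a single stage.

Finally we go to the product end and look once again at C1 and its two partners, where at 99% of the stretch of the path in which the bonds change the electronic energy at B3LYP-D3(BJ)/def2-SVP in the gas phase is 11.0 kcal/mol above the minimum at the reactant end of the path, with C1-C6 at 1.60 Å (bond order 0.89), N4-C1 at 2.28 Å (0.05).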